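`C=[CH:4][CH:3](N)[C:2](N)=[O:9]`

Start with what hangs on the carbon that matters here. C3 carries an amino group, one hydrogen and a vinyl group, and it sits right next to C2, the carbonyl carbon of a primary amide. C2 has an amino group of its own and the carbonyl oxygen O9. In the vinyl group, C4 is the inner carbon, the one joined to C3; it holds one hydrogen and a double bond out to a methylene end. The reaction as drawn is `C=[CH:4][CH:3](N)[C:2](N)=[O:9]>>C=[CH:4][O:9]/[C:2](N)=[CH:3]/N`. By its class are meant the steps of two public data sets, computed anew, that share its pattern of bonds formed, broken and changed in order between the same elements.

The starting material is a small open-chain molecule with four carbons in a row and two amino groups, one on C3 and one on C2. One molecule goes in and one comes out, with the same atoms, and no hydrogen changes its place. The vinyl group is what travels: C3-C4 breaks and C4-O9 forms, which carries that group from carbon over to oxygen. C2-O9 drops to a single bond, and C3-C2 rises to a double bond. At the saddle point the reacting atoms C2, C3, C4 and O9 form a ring of four atoms. The methylene end takes no part in the bond changes, and its double bond to C4 stands on both sides of the arrow. The two amino groups also stay on the carbons that held them. The product is a vinyl ether: O9 now links C2 to C4, and C2 and C3 share a double bond, with C3 bearing one hydrogen and its amino group.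

The geometries come from B3LYP-D3(BJ)/def2-SVP; the barriers, electronic energies in the gas phase, count from the minimum at the reactant end of the path. -0.3 kcal/mol: by so much this step's barrier moves from M06-2X/def2-TZVP, 86.2 kcal/mol, to ωB97M-V/def2-TZVP, 85.9 kcal/mol. Its class, 241 steps computed alike, has a median of -0.4 kcal/mol for that change, with eight of ten from -1.3 kcal/mol to +0.7 kcal/mol: this step lies inside that span. A small median move, -0.4 kcal/mol: what counts on a next step of this class computed alike is the allowance, 1.1 kcal/mol around the barrier at M06-2X/def2-TZVP with the median added: it held in eight of ten or more of these steps. This step's own sum, 85.8 kcal/mol, misses its barrier at ωB97M-V/def2-TZVP by 0.1 kcal/mol: within the allowance; with nothing added the two barriers lie 0.3 kcal/mol apart; this step is one of the 241 steps counted.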